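`CO[C:2](OC)=[C:7]=O.C[C:1]#[CH:8]`

Two methoxy groups sit on C2 of `CO[C:2](OC)=[C:7]=O`, and C2 stands next to C7, the carbon that carries the ketene oxygen. In the partner `C[C:1]#[CH:8]`, C1 bears a methyl group and C8 a hydrogen. The reaction as drawn is `CO[C:2](OC)=[C:7]=O.C[C:1]#[CH:8]>>CO[C:2]1(OC)[C:7](=O)[C:1](C)=[CH:8]1`. Two bonds form, C2-C8 and C7-C1, C2-C7 drops to a single bond, and C1-C8 drops from a triple to a double bond.

What is changed? The second member starts from `CCO[C:2](OCC)=[C:7]=O`, with an ethoxy group in place of each methoxy group. The varied group stands directly on C2, an atom that takes on a new bond. The added carbon of each ethoxy group stands beyond the oxygen.

What should that do to the barrier? The forecaster reasoned that an ethyl group on oxygen would be a marginally better donor than a methyl group. It also reasoned that C2 would have trouble accommodating two ethoxy groups as it turns quaternary. It judged that this penalty would slightly outweigh the gain from donation. It concluded that the two barriers would come out about the same, with the methoxy member slightly below the ethoxy member.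

What follows is electronic energy at ωB97M-V/def2-TZVP on geometries from B3LYP-D3(BJ)/def2-SVP in the gas phase wherever nothing else is named, with each barrier counted from the separated molecules. The blind forecast that the two barriers would come out about the same does not hold: the barrier in electronic energy above the separated molecules at ωB97M-V/def2-TZVP//B3LYP-D3(BJ)/def2-SVP in the gas phase for the methoxy member, 14.7 kcal/mol, is higher than that for the ethoxy member, 13.6 kcal/mol. As for the size of the gap, the blind forecast of 0.5 kcal/mol for the gap between the two barriers in electronic energy above the separated molecules at ωB97M-V/def2-TZVP//B3LYP-D3(BJ)/def2-SVP in the gas phase came out 0.6 kcal/mol too small.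

What does the change come to in one figure? Going from one member to the other, the barrier in electronic energy above the separated molecules at ωB97M-V/def2-TZVP//B3LYP-D3(BJ)/def2-SVP in the gas phase of the ethoxy member lies 1.1 kcal/mol below that of the methoxy member.

What do the two transition states look like? By bond order is meant the Wiberg bond order in the IAO basis, by charge the IAO charge, at B3LYP-D3(BJ)/def2-SVP. The varied group stands on C2, and the bond to ask about is C2-C8, then its partner C7-C1. C7-C1 at the transition state of the methoxy member, 1.94 Å, is shorter than C2-C8, 2.77 Å, and C2-C8 at the transition state of the ethoxy member, 2.79 Å, is longer than C7-C1, 1.96 Å. By progress along each bond, at the transition state of the methoxy member, C2-C8 is less advanced than C7-C1, and C7-C1 is further along than C2-C8 at the transition state of the ethoxy member.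

Where on the path do these points stand? The transition state is early in both members.

Setting the distances beside the charges on the four reacting carbons, the two members are about the same in the C2-C8 distance, the C7-C1 distance, the charge on C2, the charge on C7, the charge on C1 and the charge on C8, all at the transition state.

Where does the step end? The reaction energy in electronic energy between the separate, relaxed molecules of the two sides at ωB97M-V/def2-TZVP//B3LYP-D3(BJ)/def2-SVP in the gas phase for the methoxy member, -59.4 kcal/mol, and that for the ethoxy member, -59.9 kcal/mol, are about the same.

And at the level of the geometries? The barrier in electronic energy above the separated molecules at B3LYP-D3(BJ)/def2-SVP in the gas phase for the methoxy member, 9.5 kcal/mol, and that for the ethoxy member, 8.9 kcal/mol, are about the same.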